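In `c1ccc([C:9]#[N+:3][S-:6])cc1.CCCC[C:4]#[CH:8]>>CCCC[c:4]1[c:9](-c2ccccc2)[n:3][s:6][cH:8]1`, C9-C4 and S6-C8 are the bonds that have to be made, and no bond is drawn as broken. C9 carries the phenyl group and is joined to N3, which is joined to S6. C4 carries the butyl chain, and C8 is the alkyne end with its hydrogen. C9-N3 and C4-C8 are each drawn triple on the left and stand as ring bonds on the right. The product as drawn holds a five-membered ring with one sulfur and one nitrogen.

As drawn, from left to right, this step is a 1,3-dipolar cycloaddition of a nitrile sulfide to an alkyne.

What has to be known before any barrier means anything? First, where the structures come from. The saddle point and the minima on both sides were optimised at B3LYP-D3(BJ)/def2-SVP, and every other level named below is a single point on those same structures. Three questions stay open. What barrier does each level give? What reaction energy does each level give? By how much does each barrier differ from the one at the level of the optimisation?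

A number needs its terms first: unless the sentence names something else, read every energy as electronic energy at B3LYP-D3(BJ)/def2-SVP in the gas phase and every barrier as measured from the separated molecules.

What does the level of the optimisation say for itself? The calculation gives a barrier of 8.4 kcal/mol at B3LYP-D3(BJ)/def2-SVP in the gas phase, in electronic energy, above the separated molecules. Can that figure stand alone? The same structures, asked again, yield a barrier of 11.0 kcal/mol at B3LYP-D3(BJ)/def2-TZVP//B3LYP-D3(BJ)/def2-SVP in the gas phase, in electronic energy, above the separated molecules. The remaining level of that family returns a barrier of 19.5 kcal/mol at B3LYP/6-31G(d)//B3LYP-D3(BJ)/def2-SVP in the gas phase, in electronic energy, above the separated molecules. Two levels of a second family are still to be heard. One of them has a barrier of 12.7 kcal/mol at M06-2X/6-31G(d)//B3LYP-D3(BJ)/def2-SVP in the gas phase, in electronic energy, above the separated molecules. The other brings a barrier of 13.2 kcal/mol at M06-2X/6-311+G(d,p)//B3LYP-D3(BJ)/def2-SVP in the gas phase, in electronic energy, above the separated molecules.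

Now the other end of the step: what separates the reactants from the product? The level of the optimisation reports a reaction energy of -77.3 kcal/mol at B3LYP-D3(BJ)/def2-SVP in the gas phase, in electronic energy, between the separate, relaxed molecules of the two sides. The next single point supplies a reaction energy of -74.5 kcal/mol at B3LYP-D3(BJ)/def2-TZVP//B3LYP-D3(BJ)/def2-SVP in the gas phase, in electronic energy, between the separate, relaxed molecules of the two sides. Then comes a reaction energy of -66.2 kcal/mol at B3LYP/6-31G(d)//B3LYP-D3(BJ)/def2-SVP in the gas phase, in electronic energy, between the separate, relaxed molecules of the two sides. The second family opens with a reaction energy of -80.2 kcal/mol at M06-2X/6-31G(d)//B3LYP-D3(BJ)/def2-SVP in the gas phase, in electronic energy, between the separate, relaxed molecules of the two sides. Its other member has a reaction energy of -76.6 kcal/mol at M06-2X/6-311+G(d,p)//B3LYP-D3(BJ)/def2-SVP in the gas phase, in electronic energy, between the separate, relaxed molecules of the two sides.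

That leaves the third question, and a sceptic takes it level by level, in the same order. For the first single point, going from B3LYP-D3(BJ)/def2-SVP to B3LYP-D3(BJ)/def2-TZVP//B3LYP-D3(BJ)/def2-SVP, in electronic energy in the gas phase, raises the barrier, counted from the separated molecules, by 2.6 kcal/mol. Within the same family, going from B3LYP-D3(BJ)/def2-SVP to B3LYP/6-31G(d)//B3LYP-D3(BJ)/def2-SVP, in electronic energy in the gas phase, raises the barrier, counted from the separated molecules, by 11.1 kcal/mol. Turning to the second family, going from B3LYP-D3(BJ)/def2-SVP to M06-2X/6-31G(d)//B3LYP-D3(BJ)/def2-SVP, in electronic energy in the gas phase, raises the barrier, counted from the separated molecules, by 4.3 kcal/mol. For its other member, going from B3LYP-D3(BJ)/def2-SVP to M06-2X/6-311+G(d,p)//B3LYP-D3(BJ)/def2-SVP, in electronic energy in the gas phase, raises the barrier, counted from the separated molecules, by 4.8 kcal/mol.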